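`CC(=O)[N-:4][N+:2](C)=[CH2:7].Fc1ccc([C:1]#[CH:9])cc1`

Start with the bonds: you have to make C7-C1 and N4-C9 in this reaction: `CC(=O)[N-:4][N+:2](C)=[CH2:7].Fc1ccc([C:1]#[CH:9])cc1>>CC(=O)[N:4]1[N:2](C)[CH2:7][C:1](c2ccc(F)cc2)=[CH:9]1`. As drawn, from left to right, this step is a 1,3-dipolar cycloaddition of an azomethine imine to an alkyne.

What are you looking at on the left? The azomethine imine is a chain of three reacting atoms: N4 carries the formal negative charge and an acetyl group, N2 carries the formal positive charge and a methyl group, and C7 is a methylene end, double-bonded to N2. The other molecule is a terminal alkyne: C1 carries a phenyl ring with fluorine para to the alkyne, and C9 carries the alkyne's hydrogen.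

And on the right? You have one neutral molecule, with a five-membered ring of N4, N2, C7, C1 and C9 and no formal charges left. Which end meets which? The methylene carbon C7 is now bonded to C1, the carbon bearing the aryl ring, and N4, with its acetyl group, is now bonded to C9, the carbon bearing the hydrogen. What becomes of the old multiple bonds? C7-N2 drops to a single bond. C1-C9 drops to a double bond, and that double bond now lies inside the ring.

Energies, geometries and harmonic frequencies alike come from B3LYP-D3(BJ)/def2-SVP, gas phase; in this class two molecules become one; for both reaction energies the reactant side's energy is taken off the product side's: a difference between the separate, relaxed molecules of the two sides. In electronic energy the reaction energy is -65.8 kcal/mol, with zero-point energy -61.4 kcal/mol: this step's correction comes to +4.4 kcal/mol. Zero-point energy is what vibrations hold even at absolute zero; two molecules end as one, so free motion has turned into further vibrations, and the product side holds more zero-point energy. Class aside, over 22,029 computed steps in which two molecules become one, none larger than 28 non-hydrogen atoms, the median correction is +4.5 kcal/mol, four in five from +3.4 kcal/mol to +5.6 kcal/mol; where no class is known, add 4.5 kcal/mol to the electronic reaction energy and keep a margin of 1.1 kcal/mol. That margin comes from the classes counted, most of them cycloadditions, and holds less often outside them. In this one class 137 steps are counted: median correction +4.4 kcal/mol, four fifths of them between +4.0 kcal/mol and +4.7 kcal/mol; this step lies inside that range. The reaction energy with zero-point energy of a further step of this class is estimated by its electronic reaction energy plus 4.4 kcal/mol, the margin being 0.4 kcal/mol, that range's farthest reach from its median; such a margin covers the correction alone and says nothing of how accurate either reaction energy is. The coarser rule, worked on this step, gives -61.3 kcal/mol where the calculation has -61.4 kcal/mol: 0.1 kcal/mol apart, inside the coarser rule's margin of 1.1 kcal/mol. With the class's median, -65.8 kcal/mol plus 4.4 kcal/mol, the estimate for this step, -61.4 kcal/mol, meets the computed value to the tenth; on this step the class's rule is the closer of the two.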